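Picture the forecaster looking at `N=[C:1]=[CH:3][CH:8](O)[O:5]N` and at `[H]/N=[C:1]([O:5]N)/[CH:3]=[CH:8]\O` side by side. The forecaster thought at once of a shift of the aminooxy group from one end of a three-carbon unit to the other. What can you read off the drawings yourself? In the reactant O5 is bonded to C8, and C8 also carries a hydroxyl group. C8 is bonded to C3, and C3 is doubly bonded to C1, the middle carbon of the cumulated unit that reaches on to nitrogen. In the product O5 is bonded to C1. Between the two drawings C8-O5 breaks and C1-O5 forms, while C8-C3 rises to a double bond and C1-C3 drops to a single bond. The reacting atoms C1, C3, C8 and O5 make a ring of four atoms at the transition state.

How did the reasoning go from there? The forecaster pictured O5 bridging the two carbons while the three-carbon unit was partly reorganised. It reasoned that a ring of four atoms with a poor orbital match should cost much energy. The forecaster argued that C1 would welcome the incoming oxygen, and it thought that the hydroxyl group on C8 would help to push the oxygen out. The forecaster judged that the amino group on O5 would make the oxygen a fair leaving group, and that this would soften the cost and leave the barrier high. On the geometry, the forecaster reasoned that the reorganisation would be symmetric in character. It expected the two carbon-oxygen distances to be close to each other, with the breaking one expected to be slightly the longer. The forecaster concluded that the transition state would be central.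

Now to the calculation, geometry before energy. At the saddle point it gives C8-O5 at 1.98 Å and C1-O5 at 1.74 Å at the transition state. What do the bond orders say about the same picture? A word on definitions: charges are IAO charges and bond orders are Wiberg bond orders in the IAO basis, at B3LYP-D3(BJ)/def2-SVP on the data set's geometries. The two carbon-oxygen contacts show a C8-O5 bond order of 0.39 at the transition state and a C1-O5 bond order of 0.53. The carbon skeleton shows a C8-C3 bond order of 1.19 and a C1-C3 bond order of 1.42. On each bond's share of its change: C8-O5 has made 59% of its change in bond order, and C1-O5 has made 52% of its change in bond order. For the pair, the two forming and breaking bonds have made 55% of their change in bond order on average. The charges that the calculation gives are 0.27 e on C8, 0.29 e on C1 and -0.34 e on O5.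

How high is the barrier? You need a convention for that: unless something else is named, an energy here is an electronic energy at B3LYP-D3/TZVP in the gas phase, and a barrier is counted from the reactant as the data set optimised it on its own. The saddle point and the energies, at B3LYP-D3/TZVP, come from the RGD1 data set, which assigned the saddle point to this reaction with a trained classifier and reports no path followed from it at a DFT level; ours, on the data set's geometries, are the bond orders and charges, at B3LYP-D3(BJ)/def2-SVP. The data set lists this step in the opposite direction: the side told here as the reactant is the one that it lists as the product, and the barrier told here is counted from the data set's own energies of the saddle point and of that side. With that in place, the calculation gives a barrier in electronic energy at B3LYP-D3/TZVP in the gas phase (above the reactant as the data set optimised it on its own) that comes to 41.9 kcal/mol. For the two sides of the step it gives a reaction energy of -12.3 kcal/mol in electronic energy at B3LYP-D3/TZVP in the gas phase (between the molecules of the two sides, each as the data set optimised it on its own). For the way back it gives a 54.2 kcal/mol reverse barrier in electronic energy at B3LYP-D3/TZVP in the gas phase (above the product as the data set optimised it on its own).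

Now take the items one at a time. On the barrier: the blind forecast of 38.0 kcal/mol for the barrier in electronic energy at B3LYP-D3/TZVP in the gas phase (above the reactant as the data set optimised it on its own) came out 3.9 kcal/mol too low. On the breaking bond: the blind forecast of 2.05 Å for C8-O5 at the transition state came out 0.07 Å too long, which counts as a hit. On the forming bond: the forecast of 2.00 Å for C1-O5 came out 0.26 Å too long. On the position of the saddle point: the blind forecast that the transition state would be central holds: the saddle point is central.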